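Look at what sits on and next to the reacting atoms in this reaction: `O=c1o[cH:2][cH:7][c:8](-c2ccccc2)[cH:3]1.C[C:6]#[CH:9]>>C[C:6]1=[CH:9][C@H:2]2OC(=O)[C@@H:3]1[C:8](c1ccccc1)=[CH:7]2`. As drawn, from left to right, this step is a Diels-Alder reaction of a 2-pyrone with an alkyne. Where are the reacting atoms of the pyrone? They are C2 and C3, and each bears one hydrogen. C2 is bonded to the ring oxygen on one side and to C7 on the other. C3 is bonded to the carbonyl carbon of the ring's ester group on one side and to C8 on the other. C8 carries the phenyl group, which therefore stands one atom away from C3. C7 lies between C8 and C2 and bears one hydrogen.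

And the alkyne? Its two reacting atoms differ as well: C6 carries the methyl group, and C9 bears one hydrogen. Which end meets which? The drawn product tells you: C3 bonds to C6, and C2 bonds to C9. The bond C3-C6 forms, the bond C2-C9 forms, and no bond breaks as drawn.

What becomes of the remaining bonds? In the former pyrone ring, C3-C8 drops to a single bond, C7-C2 drops to a single bond, and C8-C7 rises to a double bond. In the former alkyne, the triple bond C6-C9 drops to a double bond.

What is new in the product? A six-membered carbon ring now runs through C2, C9, C6, C3, C8 and C7, and the ester group bridges C2 and C3. C2 keeps its hydrogen and its oxygen and now bears C9; C3 keeps its hydrogen and its carbonyl carbon and now bears C6.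

On geometries from B3LYP-D3(BJ)/def2-SVP throughout: electronic energies in the gas phase, with barriers from the separated molecules. This step's barrier reads 19.5 kcal/mol at B3LYP-D3(BJ)/def2-SVP and 22.7 kcal/mol at B3LYP-D3(BJ)/def2-TZVP, a move by +3.2 kcal/mol. The class's own record, 77 steps computed alike: a median move of +3.7 kcal/mol, eight of ten from +3.1 kcal/mol to +4.6 kcal/mol: this step lies inside that span. For a next step of this class computed alike: add the class's median to the barrier at B3LYP-D3(BJ)/def2-SVP and allow for 0.9 kcal/mol: in eight of ten or more of these steps the sum lay that near the barrier at B3LYP-D3(BJ)/def2-TZVP. On this step itself 19.5 kcal/mol with the median added gives 23.2 kcal/mol, 0.5 kcal/mol from the 22.7 kcal/mol at B3LYP-D3(BJ)/def2-TZVP: within that allowance; without the median added the miss is 3.2 kcal/mol; this step is itself among the 77 steps counted.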